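What can be read off the drawing alone? `COC(=O)C[N:8]=[N+:6]=[N-:4].C[C:2](C)=[CH2:3]>>COC(=O)C[N:8]1[N:6]=[N:4][C:2](C)(C)[CH2:3]1` is the methyl member. The azide `COC(=O)C[N:8]=[N+:6]=[N-:4]` meets the alkene `[CH2:3]=[C:2](C)C`, N8 forms a new bond to C3, N4 forms a new bond to C2, and a five-membered ring closes. C3 is a methylene end and carries no substituent. On the azide side, N8 carries a methylene group that bears the ester group. The methoxy member has the same azide and takes `[CH2:3]=[C:2](C)OC` as its partner. One group differs: a methyl group on C2 gives way to a methoxy group. That group sits directly on an atom that gains a bond. What should such a swap do?

The forecaster reasoned that the oxygen lone pair would push electron density onto C3. It expected the alkene to become a much better donor toward the azide. The same oxygen was expected to stabilise partial positive charge on C2. The forecaster concluded that the methoxy member would have the lower barrier, and it guessed a figure for the gap.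

Here the level is ωB97M-V/def2-TZVP//B3LYP-D3(BJ)/def2-SVP in the gas phase, energies are told in electronic energy and a barrier is measured from the separated molecules, save where something else is named. On the order of the two members, the blind forecast that the methoxy member would have the lower barrier does not hold: the barrier in electronic energy above the separated molecules at ωB97M-V/def2-TZVP//B3LYP-D3(BJ)/def2-SVP in the gas phase for the methoxy member, 25.0 kcal/mol, is higher than that for the methyl member, 20.9 kcal/mol. The blind forecast of 4.0 kcal/mol for the gap by which the methoxy member would lie below the other, both barriers taken in electronic energy above the separated molecules at ωB97M-V/def2-TZVP//B3LYP-D3(BJ)/def2-SVP in the gas phase, came out 8.1 kcal/mol too large.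

What, then, is the gap itself? The barrier in electronic energy above the separated molecules at ωB97M-V/def2-TZVP//B3LYP-D3(BJ)/def2-SVP in the gas phase of the methoxy member lies 4.1 kcal/mol above that of the methyl member. Does the same ordering appear with the method that gave the geometries? The barrier in electronic energy above the separated molecules at B3LYP-D3(BJ)/def2-SVP in the gas phase for the methoxy member, 17.4 kcal/mol, is higher than that for the methyl member, 14.2 kcal/mol.

Next come the saddle points themselves, atom by atom. Charges will come up there, and the charges are IAO charges and the bond orders are of Wiberg's kind, in the IAO basis, at B3LYP-D3(BJ)/def2-SVP. The carbon that carries the change is C2, and the bond forming on it is N4-C2. How long is that bond in each member? The two members are about the same in the N4-C2 distance, the charge on N8 and the charge on N4, all at the transition state. What about the bond at the methylene end, N8-C3? N8-C3 at the transition state of the methyl member, 2.17 Å, is longer than that bond at the transition state of the methoxy member, 2.12 Å. Within one member the two forming bonds can also be set against each other. N8-C3 at the transition state of the methyl member, 2.17 Å, and N4-C2, 2.18 Å, are about the same. For the other member, N8-C3 at the transition state of the methoxy member, 2.12 Å, is shorter than N4-C2, 2.16 Å. How far along the path do these structures stand? The transition state is early in both members.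

Where does the step end? The products are `COC(=O)CN1CC(C)(C)N=N1` and `COC(=O)CN1C[C@](C)(OC)N=N1`, and the reaction energy in electronic energy between the separate, relaxed molecules of the two sides at ωB97M-V/def2-TZVP//B3LYP-D3(BJ)/def2-SVP in the gas phase for the methoxy member, -30.7 kcal/mol, is higher than that for the methyl member, -33.5 kcal/mol.

That leaves the two carbons of the former double bond. What charge does C2 carry? The charge on C2 at the transition state of the methoxy member, 0.22 e, is more positive than that at the transition state of the methyl member, 0.03 e. And C3, the carbon one bond away from the change? The charge on C3 at the transition state of the methoxy member, -0.30 e, is more negative than that at the transition state of the methyl member, -0.26 e. Does the charge on C3 at the transition state go along with the barrier here? In this pair the lower barrier in electronic energy above the separated molecules at ωB97M-V/def2-TZVP//B3LYP-D3(BJ)/def2-SVP in the gas phase goes with the less negative charge on C3 at the transition state.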